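Let us begin with the bonds, and you can follow them on the labelled reaction `O=C[CH2:1][C:9]#[C:8][CH2:5]O>>[H][H].O=C[CH:1]=[C:9]=[C:8]=[CH:5]O`. C1-H1 breaks. C5-H5 breaks. H5-H1 forms, and the two hydrogen atoms leave as `[H][H]`. What happens to the carbon chain between C1 and C5? In the reactant `O=C[CH2:1][C:9]#[C:8][CH2:5]O` the bond C8-C9 is drawn triple, with a single bond on either side. In the product `O=C[CH:1]=[C:9]=[C:8]=[CH:5]O` you read three double bonds in a row. C9-C1 rises to a double bond. C5-C8 rises to a double bond as well. C8-C9 is drawn as a double bond in the product.

Which groups stand at the ends? C1 bears the aldehyde group, and C5 bears the hydroxyl group; both groups are still there in the product. How do two hydrogen atoms at opposite ends of a four-carbon chain meet? At the saddle point the reacting atoms form a ring of six atoms: H1, C1, C9, C8, C5 and H5.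

Where do the geometries come from? The saddle point and the minima on both sides of it were optimised at B3LYP-D3(BJ)/def2-SVP in the gas phase, and every other level is a single point on those structures. Before you hear any energy, note the convention: energies are given in electronic energy at B3LYP-D3(BJ)/def2-SVP in the gas phase, unless something else is named, and a barrier is counted from the minimum at the reactant end of the path.

How high is the barrier for this loss of hydrogen, and what does each of the other levels make of it? For this saddle point, the barrier in electronic energy above the minimum at the reactant end of the path in the gas phase, always with the saddle point and the minima on both sides as optimised at B3LYP-D3(BJ)/def2-SVP, comes to 70.0 kcal/mol at B3LYP-D3(BJ)/def2-SVP, 73.0 kcal/mol at B3LYP/def2-SVP, 80.3 kcal/mol at M06-2X/def2-TZVP and 79.3 kcal/mol at ωB97M-V/def2-TZVP.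

What does the step cost between its two ends? The geometry's own level yields a 24.2 kcal/mol reaction energy in electronic energy between the minima at the two ends of the path at B3LYP-D3(BJ)/def2-SVP in the gas phase. Leaving out the dispersion term, you get a 24.3 kcal/mol reaction energy in electronic energy between the minima at the two ends of the path at B3LYP/def2-SVP//B3LYP-D3(BJ)/def2-SVP in the gas phase. The next single point returns a 31.6 kcal/mol reaction energy in electronic energy between the minima at the two ends of the path at M06-2X/def2-TZVP//B3LYP-D3(BJ)/def2-SVP in the gas phase. The remaining one comes out with a 33.4 kcal/mol reaction energy in electronic energy between the minima at the two ends of the path at ωB97M-V/def2-TZVP//B3LYP-D3(BJ)/def2-SVP in the gas phase.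

Now the shifts in the barrier, in the same order of levels. What does the dispersion term do here? In the calculation, at B3LYP-D3(BJ)/def2-SVP, in electronic energy, the D3(BJ) dispersion term lowers the barrier, counted from the minimum at the reactant end of the path, by 3.0 kcal/mol. Next in line, set against B3LYP-D3(BJ)/def2-SVP, M06-2X/def2-TZVP//B3LYP-D3(BJ)/def2-SVP raises the barrier, counted from the minimum at the reactant end of the path, by 10.3 kcal/mol, both in electronic energy in the gas phase. And to finish, set against B3LYP-D3(BJ)/def2-SVP, ωB97M-V/def2-TZVP//B3LYP-D3(BJ)/def2-SVP raises the barrier, counted from the minimum at the reactant end of the path, by 9.3 kcal/mol, both in electronic energy in the gas phase.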